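Bonds to make and break in `C[SiH:5](C)[CH2:1][C:6](c1ccccc1)=[O:8]>>C[SiH:5](C)[O:8][C:6](c1ccccc1)=[CH2:1]`: Si5-O8 and Si5-C1.

The step drawn here, read from left to right, is a 1,3-shift of a silyl group from carbon to oxygen.

Left side. The molecule is a ketone: C6 is the carbonyl carbon, double-bonded to O8, and it carries a phenyl ring and the methylene carbon C1. C1 has two hydrogens and is bonded to Si5. Si5 carries two methyl groups and one hydrogen, with C1 as its fourth partner. O8 has C6 as its one neighbour.

Right side. The molecule is a silyl enol ether, an isomer of the ketone, with the same atoms in a new arrangement. O8 is now bonded to two atoms, Si5 and C6. The new bond on this side is Si5-O8, and it takes the place of C1 as the fourth partner of Si5. Si5-C1 is gone, which leaves C1 as a terminal methylene end whose only neighbour besides its two hydrogens is C6. C1-C6 rises to a double bond. C6-O8 drops to a single bond. C6 has three neighbours on this side: C1, O8 and the attached carbon of the phenyl ring.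

The geometries come from B3LYP-D3(BJ)/def2-SVP and stay the same at both levels; each reaction energy is taken between the reactant and the product, each at its lowest located minimum; electronic energies in the gas phase are used throughout. This step's reaction energy is -5.8 kcal/mol at B3LYP-D3(BJ)/def2-SVP and -8.4 kcal/mol at B3LYP-D3(BJ)/def2-TZVP, a shift of -2.6 kcal/mol. For this class (203 counted steps), shifts run from -3.3 kcal/mol to -1.8 kcal/mol in eight cases of ten, with a median of -2.5 kcal/mol; among those counted, this step lies inside that span. Given a further step of the class, the class's rule gives that step's reaction energy at B3LYP-D3(BJ)/def2-TZVP as the one at B3LYP-D3(BJ)/def2-SVP less 2.5 kcal/mol, give or take 0.8 kcal/mol (how far that span reaches from its median); what the margin covers is the shift's spread among the counted steps, not the error of either level. For this step the rule yields -5.8 kcal/mol less 2.5 kcal/mol, that is -8.3 kcal/mol, where B3LYP-D3(BJ)/def2-TZVP gives -8.4 kcal/mol, a gap of 0.1 kcal/mol, inside the margin.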